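`O=[S:3]1(=O)[CH2:7][CH:6]=[CH:9][C:1](c2ccccc2)=[CH:2][CH2:8]1`

A: Look at sulfur S3. It carries two oxygen atoms and sits in a seven-membered ring, bonded to two methylene carbons, C7 and C8. C7 is joined to C6, and C8 to C2. The ring has its double bonds at C6-C9 and C1-C2, and a phenyl group stands on C1, between C2 and C9.

B: And the step itself?

A: This one: `O=[S:3]1(=O)[CH2:7][CH:6]=[CH:9][C:1](c2ccccc2)=[CH:2][CH2:8]1>>O=[S:3]=O.c1ccc(/[C:1](=[CH:9]/[CH:6]=[CH2:7])[CH:2]=[CH2:8])cc1`

B: Read it off the drawing for me.

A: C7-S3 and C8-S3 break, and sulfur leaves with its two oxygen atoms. C7-C6, C9-C1 and C2-C8 each rise to a double bond. C6-C9 and C1-C2 each drop to a single bond. The carbon chain that remains runs C7, C6, C9, C1, C2, C8, with the phenyl group still on C1.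

A: The step drawn here, read from left to right, is a cheletropic loss of sulfur dioxide from a 2,7-dihydrothiepine 1,1-dioxide to a hexa-1,3,5-triene whose middle double bond is cis along the chain.

B: What is open, then? How high is the barrier for this saddle point, and how far does the number differ from level to level?

A: The saddle point and the minima on both sides were optimised at B3LYP-D3(BJ)/def2-SVP. Every other level is a single point on those geometries. The level is B3LYP-D3(BJ)/def2-SVP in the gas phase and the energies are given in electronic energy, unless something else is named; a barrier is counted from the reactant at its lowest located minimum.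

B: Shifts before barriers, then. Begin with B3LYP/def2-SVP.

A: In electronic energy in the gas phase, the change from B3LYP-D3(BJ)/def2-SVP to B3LYP/def2-SVP//B3LYP-D3(BJ)/def2-SVP lowers the barrier, counted from the reactant at its lowest located minimum, by 1.6 kcal/mol.

B: Now another basis set, B3LYP-D3(BJ)/6-31G(d).

A: In electronic energy in the gas phase, the change from B3LYP-D3(BJ)/def2-SVP to B3LYP-D3(BJ)/6-31G(d)//B3LYP-D3(BJ)/def2-SVP raises the barrier, counted from the reactant at its lowest located minimum, by 2.3 kcal/mol.

B: Another functional, PBE0-D3(BJ)/def2-SVP?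

A: In electronic energy in the gas phase, the change from B3LYP-D3(BJ)/def2-SVP to PBE0-D3(BJ)/def2-SVP//B3LYP-D3(BJ)/def2-SVP raises the barrier, counted from the reactant at its lowest located minimum, by 8.6 kcal/mol.

B: And PBE0-D3(BJ)/def2-TZVP?

A: In electronic energy in the gas phase, the change from B3LYP-D3(BJ)/def2-SVP to PBE0-D3(BJ)/def2-TZVP//B3LYP-D3(BJ)/def2-SVP raises the barrier, counted from the reactant at its lowest located minimum, by 13.8 kcal/mol.

B: Then ωB97X-D/def2-TZVP?

A: In electronic energy in the gas phase, the change from B3LYP-D3(BJ)/def2-SVP to ωB97X-D/def2-TZVP//B3LYP-D3(BJ)/def2-SVP raises the barrier, counted from the reactant at its lowest located minimum, by 15.9 kcal/mol.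

B: Now the barriers themselves, level by level, in that order.

A: With the saddle point and the minima on both sides kept as optimised at B3LYP-D3(BJ)/def2-SVP, the barrier in electronic energy above the reactant at its lowest located minimum in the gas phase comes to 20.0 kcal/mol at B3LYP-D3(BJ)/def2-SVP, 18.4 kcal/mol at B3LYP/def2-SVP, 22.3 kcal/mol at B3LYP-D3(BJ)/6-31G(d), 28.6 kcal/mol at PBE0-D3(BJ)/def2-SVP, 33.8 kcal/mol at PBE0-D3(BJ)/def2-TZVP and 35.9 kcal/mol at ωB97X-D/def2-TZVP.

B: What lies between the two sides of the reaction, `O=S1(=O)CC=CC(c2ccccc2)=CC1` on the left, `O=S=O` and `C=C/C=C(\C=C)c1ccccc1` on the right?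

A: The calculation starts from a reaction energy of 14.0 kcal/mol in electronic energy between the separate, relaxed molecules of the two sides at B3LYP-D3(BJ)/def2-SVP in the gas phase. In the same order of levels, next comes a reaction energy of 5.2 kcal/mol in electronic energy between the separate, relaxed molecules of the two sides at B3LYP/def2-SVP//B3LYP-D3(BJ)/def2-SVP in the gas phase. Then stands a reaction energy of 17.3 kcal/mol in electronic energy between the separate, relaxed molecules of the two sides at B3LYP-D3(BJ)/6-31G(d)//B3LYP-D3(BJ)/def2-SVP in the gas phase. The third entry is a reaction energy of 25.0 kcal/mol in electronic energy between the separate, relaxed molecules of the two sides at PBE0-D3(BJ)/def2-SVP//B3LYP-D3(BJ)/def2-SVP in the gas phase. After it comes a reaction energy of 29.2 kcal/mol in electronic energy between the separate, relaxed molecules of the two sides at PBE0-D3(BJ)/def2-TZVP//B3LYP-D3(BJ)/def2-SVP in the gas phase. The series closes with a reaction energy of 21.5 kcal/mol in electronic energy between the separate, relaxed molecules of the two sides at ωB97X-D/def2-TZVP//B3LYP-D3(BJ)/def2-SVP in the gas phase.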